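Question: how far apart do the barriers of the step `COC(=O)[CH:3]=[N+:4]=[N-:6].CC[C:5](C)=[S:9]>>CC[C@:5]1(C)[N:6]=[N:4][C@H:3](C(=O)OC)[S:9]1` lie in two kinds of calculation, and what does that say for a next step of its class?

In `COC(=O)[CH:3]=[N+:4]=[N-:6]`, the diazo carbon C3 bears a hydrogen and a methyl ester group and is doubly bonded to N4, which carries the formal positive charge; the terminal N6 carries the formal negative charge. In `CC[C:5](C)=[S:9]`, C5 bears a methyl group and an ethyl group and is doubly bonded to S9. As drawn, from left to right, this step is a 1,3-dipolar cycloaddition of a diazo compound to a thiocarbonyl group. Two bonds form: C3-S9 joins the diazo carbon to the sulfur, and N6-C5 joins the terminal nitrogen to the thiocarbonyl carbon. C3-N4 drops to a single bond, and S9-C5 drops to a single bond. At the saddle point the reacting atoms form a ring of five atoms, and the step is s-cis: the carbonyl oxygen of the ester lies on the same side of its bond to C3 as the double bond C3-N4. The product `CC[C@:5]1(C)[N:6]=[N:4][C@H:3](C(=O)OC)[S:9]1` holds a new five-membered ring and no formal charges; C3 now bears S9 in addition to its hydrogen and ester group, and C5 bears N6 and S9 besides its methyl and ethyl groups.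

Barriers from the separated molecules, in electronic energy, in the gas phase, on geometries optimised at B3LYP-D3(BJ)/def2-SVP. +5.0 kcal/mol: by so much this step's barrier moves from B3LYP-D3(BJ)/def2-SVP, 5.0 kcal/mol, to ωB97M-V/def2-TZVP, 10.0 kcal/mol. Over 41 steps of the class, computed alike, that change has a median of +4.2 kcal/mol; its middle eight tenths run from +3.2 kcal/mol to +5.0 kcal/mol: this step lies at the upper edge of that span. The barrier at ωB97M-V/def2-TZVP of a next step computed alike is estimated by its barrier at B3LYP-D3(BJ)/def2-SVP with the class's median added, give or take 1.0 kcal/mol: the sum lay that near in eight of ten or more of the steps counted. With nothing added this step's barriers at B3LYP-D3(BJ)/def2-SVP and at ωB97M-V/def2-TZVP lie 5.0 kcal/mol apart; with the median added the sum reads 9.2 kcal/mol and misses by 0.8 kcal/mol: within the allowance. This step belongs to the 41 steps counted.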